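In `Clc1ccc(C[C:2]#[CH:5])cc1.C[BH:7]C>>C[B:7](C)/[CH:5]=[CH:2]/Cc1ccc(Cl)cc1`, C5-B7 and C2-H7 form and B7-H7 breaks. The step drawn here, read from left to right, is a hydroboration of an alkyne by a free monomeric borane, boron and hydrogen adding to one side over four centres. Partner A is `[CH:5]#[C:2]Cc1ccc(Cl)cc1`, which bears C2 and C5, and partner B is `C[BH:7]C`, which bears B7 and H7.

Now look at what sits on those atoms. C5 is the end of the alkyne and carries one hydrogen. C2 is the inner alkyne carbon, and it carries a methylene group that leads to a benzene ring with chlorine in the para position. Boron carries two methyl groups and H7. C5-C2 is drawn triple on the left and double on the right. What do you want to know? How far apart are these atoms at the transition state? Which of the two new bonds comes first? Which partner gives electrons? How high is the climb, and where does the step end?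

Take the transition state. The optimised structure has C5-B7 at 1.77 Å and C2-H7 at 1.87 Å and B7-H7 at 1.25 Å at the transition state. Now compare the two ends of the path. Partner B enters with a B7-H7 distance of 1.22 Å at the reactant end of the path. The two new bonds finish with a C5-B7 distance of 1.56 Å at the product end of the path and a C2-H7 distance of 1.10 Å.

How far has each bond come? You need a scale for that: bond orders are Wiberg bond orders in the IAO basis and charges are IAO charges, at B3LYP-D3(BJ)/def2-SVP. C5-B7 has covered 50% of the way to its product bond order at the transition state, while C2-H7 has covered 12% of the way to its product bond order. B7-H7 has covered 20% of the way to its product bond order. In bond orders, the bond order of C5-B7 at the transition state, 0.55, is larger than that of C2-H7, 0.11. Between the two carbons, the calculation has a bond order of 2.30 for C5-C2 at the transition state.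

Which new bond leads, then? Along the path C2-H7 lags behind C5-B7. The path has a single stage, with a synchronicity of 0.58 at the transition state. And where does this point stand between reactant and product? On average the three forming and breaking bonds stand at 27% of their change in bond order at the transition state, and this is an early transition state.

Which partner gives electrons? Partner A has given up 0.25 e of charge at the transition state, and partner B has taken up 0.25 e of charge at the transition state.

Energies come next. Unless something else is named, barriers are counted from the separated molecules and given in free energy (low modes after Grimme, 1 atm), in the gas phase, at ωB97M-V/def2-TZVP//B3LYP-D3(BJ)/def2-SVP. Which pair of frontier orbitals do you look at? The gap from the HOMO of partner B to the LUMO of partner A at B3LYP-D3(BJ)/def2-SVP, 7.6 eV, is larger than the gap from the HOMO of partner A to the LUMO of partner B at B3LYP-D3(BJ)/def2-SVP, 6.0 eV. What does it cost to bend each partner into shape? The electronic distortion energy of partner A at B3LYP-D3(BJ)/def2-SVP in the gas phase, 7.1 kcal/mol, is smaller than that of partner B, 19.6 kcal/mol. The meeting of the two brings an electronic interaction energy of -26.8 kcal/mol between the two distorted partners at the transition state at B3LYP-D3(BJ)/def2-SVP in the gas phase.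

How high is the climb? The calculation gives a 16.1 kcal/mol barrier at ωB97M-V/def2-TZVP//B3LYP-D3(BJ)/def2-SVP in the gas phase, in free energy (low modes after Grimme, 1 atm), above the separated molecules. Where does the step end? At `CB(C)/C=C/Cc1ccc(Cl)cc1`, with a -34.6 kcal/mol reaction energy at ωB97M-V/def2-TZVP//B3LYP-D3(BJ)/def2-SVP in the gas phase, in free energy (low modes after Grimme, 1 atm), between the separate, relaxed molecules of the two sides.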